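Look at `C[C:6](O)([C-:8]=[NH2+:5])/[C:9](O)=C\N` the way the forecaster did. The forecaster thought of C8, drawn with a negative charge next to a positively charged N5, as a carbene carbon carrying an amino group. It reasoned that the nitrogen lone pair would fill the empty orbital on C8. What has to happen to reach `C/[C:6](O)=[C:8](\[C:9](O)=C/N)[NH2:5]`? You can read it off the drawings. C9 is bonded to C6 in the reactant and to C8 in the product. So C9-C6 breaks and C9-C8 forms, and the three carbons C6, C8 and C9 make up a three-membered ring while the group moves across.

How would such a shift go? The forecaster pictured C9 bridging C6 and C8, and it reasoned that the double bond on C9 would help the group to migrate. It argued that the hydroxyl group on C6 would support the positive character expected there as C9 leaves. The forecaster judged that the product would be the more stable side, and it thought that this would push the transition state toward the reactant. Against that, it held that the amino group would make C8 reluctant to accept C9, so it expected C9 to travel a long way until the new bond engages. Weighing the two, the forecaster concluded that the transition state would be central. It expected both partial bonds to be long, with the forming one expected to be the longer of the two. For the barrier, the forecaster reasoned that the amino group would raise it. It thought that the migrating group, the hydroxyl group and the driving force would keep it down again.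

Now to the calculation, geometry to begin with. You start from C9-C6 at 1.54 Å at the reactant end of the path. At the saddle point the calculation gives lengths of 1.61 Å for C9-C8 and 1.80 Å for C9-C6 at the transition state. Where does the new bond end up? The calculation gives C9-C8 at 1.47 Å at the product end of the path.

How far have the two bonds changed at the saddle point? A word on definitions: bond orders are Wiberg bond orders in the IAO basis and charges are IAO charges, at B3LYP-D3(BJ)/def2-SVP. On that footing, C9-C8 has made 69% of its change in bond order at the transition state, and C9-C6 has made 47% of its change in bond order. Averaged, the two forming and breaking bonds have made 58% of their change in bond order on average. You also get a synchronicity of 0.81 at the transition state, and the path has a single stage.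

What about the positive character on C6? The calculation gives a charge of 0.18 e on C6 at the reactant end of the path and then a charge of 0.25 e on C6 at the transition state.

Now the energies, and you need the convention for them: barriers are counted from the minimum at the reactant end of the path; unless something else is named they are given in electronic energy, in the gas phase, at ωB97M-V/def2-TZVP//B3LYP-D3(BJ)/def2-SVP. How high is the climb? The calculation gives a barrier of 25.7 kcal/mol in electronic energy above the minimum at the reactant end of the path at ωB97M-V/def2-TZVP//B3LYP-D3(BJ)/def2-SVP in the gas phase. For the whole step it gives a reaction energy of -30.1 kcal/mol in electronic energy between the minima at the two ends of the path at ωB97M-V/def2-TZVP//B3LYP-D3(BJ)/def2-SVP in the gas phase.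

That leaves you with the guesses, one at a time. On the position of the saddle point along the path, the blind forecast that the transition state would be central holds: the transition state is central. On the forming bond, the blind forecast of 2.05 Å for C9-C8 at the transition state came out 0.44 Å too long. On the breaking bond, the forecast of 1.90 Å for C9-C6 came out 0.10 Å too long, which counts as a hit. On the height of the climb, the blind forecast of 20.0 kcal/mol for the barrier in electronic energy above the minimum at the reactant end of the path at ωB97M-V/def2-TZVP//B3LYP-D3(BJ)/def2-SVP in the gas phase came out 5.7 kcal/mol too low.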